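On the left of `c1ccc(-c2cc[c:8]([N+:2]#[C-:5])cc2)cc1>>c1ccc(-c2cc[c:8]([C:5]#[N:2])cc2)cc1`, an isocyano group sits on C8, a ring carbon of a biphenyl skeleton. As drawn, from left to right, this step is a rearrangement of an isocyanide to a nitrile. C8 belongs to a six-membered carbon ring, and its two ring neighbours each bear a hydrogen, so no further substituent stands next to the reacting atoms. Across this ring from C8, in the para position, an unsubstituted phenyl group is attached through a carbon-carbon single bond. The ring that carries C8 has four hydrogens, and the phenyl group has five. N2 is the atom of the isocyano group bound to C8, and it carries a formal positive charge. C5 is the terminal atom of that group, bears neither hydrogen nor substituent, and carries a formal negative charge. A triple bond joins N2 and C5, so the three reacting atoms make up the chain C8, N2, C5, with N2 in the middle. The reactant and the product are isomers, and one molecule stands on each side of the arrow. Two bonds change: the C8-N2 bond breaks, and the C8-C5 bond forms. The triple bond between N2 and C5 is drawn on both sides of the arrow, and the two rings and the bond between them are drawn alike on both sides as well. What is new in the product is the attachment of the group through carbon: C5 now bears C8 and N2, N2 is the terminal atom, and neither atom carries a formal charge. B3LYP-D3(BJ)/def2-SVP, gas phase, for energies, geometries and harmonic frequencies alike; in this class one molecule passes through the saddle point, and both barriers count from the reactant at its lowest located minimum. Added here is the change in zero-point energy, the energy that a molecule's vibrations keep even at absolute zero. This reaction's barrier: 42.0 kcal/mol in electronic energy, 40.3 kcal/mol with zero-point energy; the correction is -1.7 kcal/mol. 192 reactions of the class are counted: their median correction is -1.6 kcal/mol, and four of five run from -1.8 kcal/mol to -1.6 kcal/mol. What to try on a further reaction of the class: take off 1.6 kcal/mol, allow a margin of 0.2 kcal/mol; at least four cases in five stayed inside that. Here: 40.4 kcal/mol with the median correction, 40.3 kcal/mol by the calculation: 0.1 kcal/mol apart, inside the margin.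

How often such an estimate holds was counted on some computed cases of the class; for further cases it may hold less often.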